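`[BH3-:9][NH3+:8].[CH2:3]=[O:1]`

Look at the reacting atoms and all you find on them is hydrogen. In ammonia borane, boron B9 carries three hydrogens and its bond to nitrogen N8, and N8 carries three hydrogens and that same bond to B9. In formaldehyde, carbon C3 carries two hydrogens and its double bond to oxygen O1, and O1 carries nothing else. There is no carbon group on any of these four atoms, and neither molecule has a ring. As drawn, B9 has a formal minus charge and N8 a formal plus charge, which cancel across the molecule, and the formaldehyde is drawn without charges. The reaction as drawn, with the reacting atoms labelled, is `[BH3-:9][NH3+:8].[CH2:3]=[O:1]>>[BH2:9][NH2:8].[CH3:3][OH:1]`. As drawn, from left to right, this step is a transfer of two hydrogens from an amine borane to a carbonyl group.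

Now follow the moving hydrogens across the arrow. H9 stands on B9 on the left and on C3 on the right. H8 stands on N8 on the left and on O1 on the right. That gives two bonds that break and two that form: B9-H9 breaks and H8-N8 breaks, while H9-C3 forms and H8-O1 forms. The hydrogen that arrives on carbon comes from boron, and the hydrogen that arrives on oxygen comes from nitrogen. C3-O1 drops to a single bond. B9 and N8 stay joined in the product, with a single line between them on both sides of the arrow.

The right-hand side holds two neutral molecules. One is `[BH2:9][NH2:8]`, where B9 and N8 each keep two hydrogens and neither atom bears a formal charge any more. The other is methanol, `[CH3:3][OH:1]`, where C3 now carries three hydrogens and O1 carries one. The remaining hydrogens on B9, N8 and C3 take no part in the bond changes listed above; they stay on the atoms where they began. All four changes of partner belong to the same step, with the two reactants held side by side as a complex at the start. How far have these four bonds come when the path reaches its saddle point, and where does that place this step among others of its class?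

A bond's progress is the share made of its change in Wiberg bond order from end to end of the path; the energies, electronic, in the gas phase, at B3LYP-D3(BJ)/def2-SVP, count from the complex of the two partners. This step's barrier is 7.8 kcal/mol and its reaction energy -23.4 kcal/mol. The saddle point in numbers: H8-O1 1.38 Å (bond order 0.27), H9-C3 1.43 Å (bond order 0.39), H8-N8 1.13 Å (bond order 0.62) and B9-H9 1.35 Å (bond order 0.55). 34%: so far, on the mean, the four forming and breaking bonds have come at the saddle point; over 97 steps of the class, computed alike, the median is 38%, and the middle eight tenths run from 35% to 41%: this step lies at the lower edge of that span, within a point of its end. These steps split at their median reaction energy, -15.3 kcal/mol: the more downhill half has its saddle points at a median of 38%, the other half at 39%: within a point of each other: in this class the two halves do not part; this step is of the more downhill half. The 87 classes computed alike, cut in three by their median reaction energies: in the most downhill third (-107.9 kcal/mol to -31.5 kcal/mol) the classes' saddle points lie at a median of 27%, in the middle third at 39%, in the third at the uphill end (-9.5 kcal/mol to +39.7 kcal/mol) at 51%; this step's class, at -15.3 kcal/mol, is of the middle third; for related steps textbooks know this direction, the more downhill the earlier the saddle point, as the Hammond postulate. A next step of this step's class has 3 points to allow for around the class's median: eight of ten or more of its steps keep within that.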